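Start with what hangs on each reacting atom. In `CC(=O)[N-:3][N+:8](C)=[CH2:6]` the negatively charged nitrogen N3 carries the acetyl group, the positively charged nitrogen N8 carries a methyl group, and N8 is double-bonded to the unsubstituted methylene carbon C6. In `N#Cc1cccc([C:2]#[CH:5])c1` the triple bond joins C2 and C5. C2 bears the aryl ring, with the cyano group meta on that ring, and C5 bears a single hydrogen.

The two ends of the first molecule, N3 and C6, add across the triple bond. Either way the product is a neutral five-membered ring holding two neighbouring nitrogens, with the acetyl and methyl groups still on them. Each path makes one new carbon-carbon bond and one new carbon-nitrogen bond, and the drawing leaves open which way round the triple bond goes. On the substituted carbon at nitrogen path, C6-C5 forms and N3-C2 forms, giving `CC(=O)[N:3]1[C:2](c2cccc(C#N)c2)=[CH:5][CH2:6][N:8]1C`. Here the aryl-bearing carbon C2 sits on N3, and C5 keeps its hydrogen next to the methylene carbon. On the substituted carbon at carbon path, C6-C2 forms and N3-C5 forms, giving `CC(=O)[N:3]1[CH:5]=[C:2](c2cccc(C#N)c2)[CH2:6][N:8]1C`. Here the aryl-bearing carbon C2 sits on the methylene carbon, and C5 with its hydrogen sits on N3. On both paths C6-N8 drops to a single bond, and the triple bond between C2 and C5 ends up as the double bond of the ring.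

Which way round should it go? A blind forecast would start from the frontier orbitals. The forecaster reasoned that the aryl ring would thin the orbital at C2 and leave the larger lobe on C5. The forecaster mistook C6 for the nucleophilic end with the larger lobe in the filled orbital, which in an azomethine imine like this one is the end nitrogen, N3. It reasoned, also mistakenly, that the acetyl group would make N3 the more electrophilic end, when that end is in fact C6. On those premises, matching large lobe with large lobe should pair C6 with C5 and N3 with C2. The forecaster expected that the substituted carbon at nitrogen path would have the lower barrier.

Energies are given in electronic energy at ωB97M-V/def2-TZVP//B3LYP-D3(BJ)/def2-SVP in the gas phase and a barrier is counted from the separated molecules, unless something else is named. On the two barriers: the blind forecast that the substituted carbon at nitrogen path would have the lower barrier does not hold: the barrier in electronic energy above the separated molecules at ωB97M-V/def2-TZVP//B3LYP-D3(BJ)/def2-SVP in the gas phase on the substituted carbon at nitrogen path, 11.9 kcal/mol, and that on the substituted carbon at carbon path, 12.5 kcal/mol, are about the same. Set side by side, the barrier in electronic energy above the separated molecules at ωB97M-V/def2-TZVP//B3LYP-D3(BJ)/def2-SVP in the gas phase of the substituted carbon at carbon path and that of the substituted carbon at nitrogen path lie 0.6 kcal/mol apart, which counts as about the same. The substituted carbon at nitrogen path and the substituted carbon at carbon path lie too close to name a winner. Once the rings are closed, the reaction energy in electronic energy between the separate, relaxed molecules of the two sides at ωB97M-V/def2-TZVP//B3LYP-D3(BJ)/def2-SVP in the gas phase on the substituted carbon at carbon path, -64.7 kcal/mol, is lower than that on the substituted carbon at nitrogen path, -62.9 kcal/mol.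

Next come the transition states themselves. Bond orders are Wiberg bond orders in the IAO basis and charges are IAO charges, at B3LYP-D3(BJ)/def2-SVP. The transition state is early in both paths. The two paths are about the same in the mean share of their change in bond order that the two forming bonds have made and the charge on C6, all at the transition state.

What differs between the two paths is how the two new bonds of each compare with one another, and where the charge sits. For the pairing of the new bonds, the synchronicity at the transition state of the substituted carbon at carbon path, 0.89, is larger than that at the transition state of the substituted carbon at nitrogen path, 0.61. Within the substituted carbon at nitrogen path, C6-C5 is further along than N3-C2 at the transition state of the substituted carbon at nitrogen path. At the acetyl-bearing nitrogen, the charge on N3 at the transition state of the substituted carbon at carbon path, -0.29 e, is more positive than that at the transition state of the substituted carbon at nitrogen path, -0.34 e.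

Now the two carbons of the former triple bond. The substituted carbon at nitrogen path has C5 with a charge of -0.23 e at the transition state of the substituted carbon at nitrogen path and C2 with a charge of 0.00 e. The substituted carbon at carbon path has C2 with a charge of -0.10 e at the transition state of the substituted carbon at carbon path and C5 with a charge of -0.15 e.

One last pair of energies comes from the level used for the geometries: the barrier in electronic energy above the separated molecules at B3LYP-D3(BJ)/def2-SVP in the gas phase on the substituted carbon at nitrogen path, 5.4 kcal/mol, is lower than that on the substituted carbon at carbon path, 7.2 kcal/mol.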